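Look at what you have on the board: two molecules, `Cl[C:7]#[N+:5][N-:1]c1ccccc1` and `Fc1ccccc1[C:2]#[CH:4]`. Read the labels with me. The chlorine sits on C7, C7 is triply bonded to N5, and N5 is joined to N1, which carries the phenyl ring and the negative charge. In the partner, a carbon-carbon triple bond runs between C2, which carries the fluorinated ring, and C4, which carries a hydrogen.

What can these two do? The chain of the chlorine compound has C7 and N1 as its ends, and the partner offers C2 and C4. Two bonds form, and a ring of five atoms closes. There are exactly two ways to pair those ends, and they are your two paths.

One pairing, drawn as `Cl[C:7]#[N+:5][N-:1]c1ccccc1.Fc1ccccc1[C:2]#[CH:4]>>Fc1ccccc1-[c:2]1[n:1](-c2ccccc2)[n:5][c:7](Cl)[cH:4]1`, joins C7 to C4 and N1 to C2. It goes by the name substituted carbon at nitrogen: C2, the alkyne carbon with the ring on it, ends up bonded to N1. In that product, C4 stands between the carbon with the chlorine and the carbon with the fluorinated ring.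

The other pairing, `Cl[C:7]#[N+:5][N-:1]c1ccccc1.Fc1ccccc1[C:2]#[CH:4]>>Fc1ccccc1-[c:2]1[c:7](Cl)[n:5][n:1](-c2ccccc2)[cH:4]1`, joins C7 to C2 and N1 to C4. Its name is substituted carbon at carbon, and in its product the carbon with the chlorine and the carbon with the fluorinated ring are neighbours.

You will need one convention for what comes next: the bond orders are of Wiberg's kind, in the IAO basis, at B3LYP-D3(BJ)/def2-SVP. Now three questions are open. How long are the new bonds at each transition state? How far have they come? And how high is each barrier?

Start with the pairing that joins N1 to C2. The optimised saddle point has lengths of 2.35 Å for C7-C4 and 2.71 Å for N1-C2 at the transition state of the substituted carbon at nitrogen path. And the progress of those bonds? C7-C4 has made 15% of its change in bond order, and N1-C2 has made 7% of its change in bond order.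

Now turn to the pairing that joins N1 to C4. Its saddle point has lengths of 2.39 Å for C7-C2 and 2.39 Å for N1-C4 at the transition state of the substituted carbon at carbon path. Again, how far have the bonds come? C7-C2 has made 15% of its change in bond order, and N1-C4 has made 15% of its change in bond order.

On to the heights, and you need to know how they are counted: energies are given in electronic energy at ωB97M-V/def2-TZVP//B3LYP-D3(BJ)/def2-SVP in the gas phase, unless something else is named, and a barrier is counted from the separated molecules. Both paths start from the same two molecules, and that gives you one common zero. Put the two transition states on it and going from the substituted carbon at nitrogen path to the substituted carbon at carbon path raises the barrier in electronic energy above the separated molecules at ωB97M-V/def2-TZVP//B3LYP-D3(BJ)/def2-SVP in the gas phase by 3.1 kcal/mol, from 2.0 kcal/mol to 5.1 kcal/mol. And the verdict on the pair? The substituted carbon at nitrogen path is favoured over the substituted carbon at carbon path, of the paths computed.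

What can you say of the two saddle points themselves? Take the balance between the new bonds, where the calculation gives a plain statement for one path: at the transition state of the substituted carbon at carbon path, C7-C2 and N1-C4 are about equally far along. Where do the saddle points stand along their paths? The transition state is early in both paths.

Do the products tell the two paths apart? The reaction energy in electronic energy between the separate, relaxed molecules of the two sides at ωB97M-V/def2-TZVP//B3LYP-D3(BJ)/def2-SVP in the gas phase on the substituted carbon at nitrogen path, -116.6 kcal/mol, and that on the substituted carbon at carbon path, -116.7 kcal/mol, are about the same.

Last, read the pair of barriers again, from the calculation that gave the structures: the barrier in electronic energy above the separated molecules at B3LYP-D3(BJ)/def2-SVP in the gas phase on the substituted carbon at nitrogen path, -3.1 kcal/mol, is lower than that on the substituted carbon at carbon path, 1.5 kcal/mol.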